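`C[CH:1]=[N+:6]=[N-:9].C[C:3](C1CCCC1)=[CH2:4]`

I start with what is drawn. C1 carries a methyl group and one hydrogen, and it is bonded to N6, which is bonded to the terminal N9. C3 carries a methyl group and a cyclopentyl ring, and it is double-bonded to C4, a methylene end. The reaction as drawn: `C[CH:1]=[N+:6]=[N-:9].C[C:3](C1CCCC1)=[CH2:4]>>C[C@@H:1]1[N:6]=[N:9][C@:3](C)(C2CCCC2)[CH2:4]1`

I read the changes off the two sides. C1-C4 forms. N9-C3 forms. C1-N6 drops to a single bond, and C4-C3 drops to a single bond. In the product, C1, N6, N9, C3 and C4 make up a five-membered ring.

As drawn, from left to right, this step is a 1,3-dipolar cycloaddition of a diazo compound to an alkene.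

At the saddle point the reacting atoms form a ring of five atoms. The saddle point and the minima on both sides were optimised at B3LYP-D3(BJ)/def2-SVP, and every other level is a single point on those geometries. Three things are open. How high is the barrier at the level of the geometry? What does each other level give? How far does each of those stand from the first?

One convention comes before any energy: unless something else is named, an energy here is an electronic energy at B3LYP-D3(BJ)/def2-SVP in the gas phase and a barrier is counted from the separated molecules. For this saddle point the calculation has a barrier that comes to 10.9 kcal/mol in electronic energy above the separated molecules at B3LYP-D3(BJ)/def2-SVP in the gas phase.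

Now the other levels, one name at a time. Two of them share a basis set, and I take them as a pair. One of the pair returns a barrier that comes to 18.1 kcal/mol in electronic energy above the separated molecules at B3LYP/6-31G(d)//B3LYP-D3(BJ)/def2-SVP in the gas phase. Its partner returns a barrier that comes to 9.6 kcal/mol in electronic energy above the separated molecules at B3LYP-D3(BJ)/6-31G(d)//B3LYP-D3(BJ)/def2-SVP in the gas phase. The remaining two share a functional. I take the one with the basis set of the geometry, which brings a barrier that comes to 14.1 kcal/mol in electronic energy above the separated molecules at ωB97X-D/def2-SVP//B3LYP-D3(BJ)/def2-SVP in the gas phase. The last one brings a barrier that comes to 14.5 kcal/mol in electronic energy above the separated molecules at ωB97X-D/6-311+G(d,p)//B3LYP-D3(BJ)/def2-SVP in the gas phase.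

Next I turn to the two ends of the path. What separates the product from the reactants? I begin with a reaction energy that comes to -37.5 kcal/mol in electronic energy between the separate, relaxed molecules of the two sides at B3LYP-D3(BJ)/def2-SVP in the gas phase. The first pair comes next, with a reaction energy that comes to -32.8 kcal/mol in electronic energy between the separate, relaxed molecules of the two sides at B3LYP/6-31G(d)//B3LYP-D3(BJ)/def2-SVP in the gas phase. Its partner has a reaction energy that comes to -40.8 kcal/mol in electronic energy between the separate, relaxed molecules of the two sides at B3LYP-D3(BJ)/6-31G(d)//B3LYP-D3(BJ)/def2-SVP in the gas phase. Then I reach the other pair, with a reaction energy that comes to -45.1 kcal/mol in electronic energy between the separate, relaxed molecules of the two sides at ωB97X-D/def2-SVP//B3LYP-D3(BJ)/def2-SVP in the gas phase. I close the row with a reaction energy that comes to -43.8 kcal/mol in electronic energy between the separate, relaxed molecules of the two sides at ωB97X-D/6-311+G(d,p)//B3LYP-D3(BJ)/def2-SVP in the gas phase.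

That leaves the third question, and I keep the same order of levels. Going from B3LYP-D3(BJ)/def2-SVP to B3LYP/6-31G(d)//B3LYP-D3(BJ)/def2-SVP, in electronic energy in the gas phase, raises the barrier, counted from the separated molecules, by 7.2 kcal/mol. Staying with that basis set, I take the partner level: going from B3LYP-D3(BJ)/def2-SVP to B3LYP-D3(BJ)/6-31G(d)//B3LYP-D3(BJ)/def2-SVP, in electronic energy in the gas phase, lowers the barrier, counted from the separated molecules, by 1.3 kcal/mol. Now the pair with the shared functional. For the one on the basis set of the geometry, going from B3LYP-D3(BJ)/def2-SVP to ωB97X-D/def2-SVP//B3LYP-D3(BJ)/def2-SVP, in electronic energy in the gas phase, raises the barrier, counted from the separated molecules, by 3.2 kcal/mol. One level remains, and going from B3LYP-D3(BJ)/def2-SVP to ωB97X-D/6-311+G(d,p)//B3LYP-D3(BJ)/def2-SVP, in electronic energy in the gas phase, raises the barrier, counted from the separated molecules, by 3.6 kcal/mol.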